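Two structures, one arrow: `CN1CCN(c2nc(N)nc(Cl)c2[S@:7]([CH2:3][CH:5]=[CH2:9])=[O:2])CC1>>c1(c(Cl)nc(nc1N1CCN(C)CC1)N)[S:7][O:2][CH2:9][CH:5]=[CH2:3]`. The forecaster pictured at once a single cyclic transition state, with an allyl fragment bridging sulfur and oxygen.

The reaction is a [2,3]-sigmatropic shift of an allyl sulfoxide.

What do the structures show? In the reactant, S7 bears O2, the pyrimidine ring and the allyl chain through C3. C5 joins C3 to the terminal carbon C9, and C5 and C9 share the double bond. The ring carbon bonded to S7 has the piperazine-bearing carbon on one side and the chlorine-bearing carbon on the other. In the product, O2 is bonded to S7 and C9, and the double bond lies between C3 and C5. C9-O2 forms and C3-S7 breaks. S7-O2 turns into a single bond, C5-C3 becomes double, and C9-C5 becomes single.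

How long should the two changing bonds be at the saddle point? The forecaster judged the carbon-sulfur bond weak and long in the reactant. It expected that bond to stretch at the transition state. The forecaster reasoned that the forming carbon-oxygen bond would remain long there. It thought the fragment would stay short of full bonding at the saddle point.

How high should the barrier be? The forecaster reasoned that the electron-poor pyrimidine would stabilise electron density developing on sulfur. It argued that this should lower the barrier slightly against a simple alkyl sulfoxide. The amino and piperazinyl donors should offset part of that electron poverty. The allyl fragment should get no extra help at its termini, with no substituents on it.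

A neural network potential named OrbMol v2 yielded structures and energies. The zero is the minimum on the reactant side, with gas-phase electronic energy, unless noted.

Wiberg bond orders stem from GFN2-xTB. The calculation places an S7-O2 bond order of 1.65 in the transition state beside a C5-C3 bond order of 1.46 and a C9-C5 bond order of 1.50.

Now the bond that breaks. The optimised reactant has C3-S7 at 1.82 Å at the start of the path. The next picture shows a C3-S7 bond order of 0.40 at the transition state, with C3-S7 measuring 2.41 Å in the transition state. The forecast of 2.35 Å for C3-S7 is 0.06 Å shorter than the calculated value.

Now the bond that forms. The product carries a C9-O2 separation of 1.44 Å at the product end of the path. The saddle point has a C9-O2 bond order of 0.29 at the saddle, with C9-O2 measuring 2.06 Å at the transition state. The guess of 2.10 Å for C9-O2 is 0.04 Å longer than the calculated value.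

What remains is the energy. The step comes with a -6.3 kcal/mol reaction energy between the two end minima. The reactant faces a 23.9 kcal/mol barrier. The blind guess of 20.5 kcal/mol for the barrier lies 3.4 kcal/mol under the calculated value. The path was followed from a single initial conformer. The potential approximates ωB97M-V/def2-TZVPD. The energy of the saddle point was lowered by three tenths of a kcal/mol, a shift fitted to DFT on related steps. The sign of the gas-phase reaction energy is no guide to solution, where an allylic sulfoxide is as a rule favoured over its sulfenate, though less so with an electron-poor ring on sulfur.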